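Bonds to make and break in `O=[C:9]=[CH2:7].N#[C:1][C:2](=O)O>>N#[C:1][C:9](=O)[CH2:7][C:2](=O)O`: C7-C2 and C9-C1 form, C2-C1 breaks, and C7-C9 drops to a single bond. Note to self: keep the atoms straight. In `[CH2:7]=[C:9]=O`, C9 carries the oxygen through a double bond and has a second double bond to C7, the methylene end. In the other molecule, C1 is the cyano carbon and C2 is the carboxyl carbon, joined to each other by the single bond that has to go. In the product the carbon chain runs C1, C9, C7, C2. The cyano group now stands on C9, which keeps its oxygen, and the methylene C7 links C9 to the carboxyl carbon. So the two carbons of the one molecule end up between the two carbons of the other.

At the saddle point of this step the reacting atoms C1, C2, C7 and C9 form a ring of four atoms. The saddle point and the minima on both sides were optimised at B3LYP-D3(BJ)/def2-SVP, and each of the other levels in these notes is a single point on those geometries.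

Open questions for this step: how high is the barrier, how far does that number differ from level to level, and in which direction does each level differ from the level of the geometries?

Convention for everything below: the level is B3LYP-D3(BJ)/def2-SVP in the gas phase and the energies are given in electronic energy, unless something else is named; a barrier is counted from the separated molecules.

In the calculation this step has a 45.8 kcal/mol barrier in electronic energy above the separated molecules at B3LYP-D3(BJ)/def2-SVP in the gas phase. The first single point brings a 50.3 kcal/mol barrier in electronic energy above the separated molecules at B3LYP/def2-SVP//B3LYP-D3(BJ)/def2-SVP in the gas phase. The second single point comes out with a 45.4 kcal/mol barrier in electronic energy above the separated molecules at M06-2X/def2-TZVP//B3LYP-D3(BJ)/def2-SVP in the gas phase. The third single point yields a 44.5 kcal/mol barrier in electronic energy above the separated molecules at ωB97M-V/def2-TZVP//B3LYP-D3(BJ)/def2-SVP in the gas phase.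

Now the differences, each counted from the level of the geometries and taken in the same order, so that I can come back and read off size and direction for this one saddle point. Taking the first single point, set against B3LYP-D3(BJ)/def2-SVP, B3LYP/def2-SVP//B3LYP-D3(BJ)/def2-SVP raises the barrier, counted from the separated molecules, by 4.5 kcal/mol, both in electronic energy in the gas phase. For the second, set against B3LYP-D3(BJ)/def2-SVP, M06-2X/def2-TZVP//B3LYP-D3(BJ)/def2-SVP moves the barrier, counted from the separated molecules, by 0.4 kcal/mol, which counts as about the same, both in electronic energy in the gas phase. And for the third, set against B3LYP-D3(BJ)/def2-SVP, ωB97M-V/def2-TZVP//B3LYP-D3(BJ)/def2-SVP lowers the barrier, counted from the separated molecules, by 1.3 kcal/mol, both in electronic energy in the gas phase.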